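What sits on the reacting atoms? Read it off the reaction as drawn: `C[N:4]1[C:9](=[O:5])[C:6](=O)[C:2](Cl)=[C:3]1C(=O)C(F)(F)F>>C/[N:4]=[C:3](\C(=O)C(F)(F)F)[C:2](Cl)=[C:6]=O.[C-:9]#[O+:5]`. As drawn, from left to right, this step is a loss of carbon monoxide from a pyrrole-2,3-dione to an imidoylketene. Start with the reactant, a five-membered ring of N4, C9, C6, C2 and C3. N4 carries a methyl group and is bonded to both C9 and C3. C9 is a carbonyl carbon with O5 as its oxygen, and it is bonded to C6, another carbonyl carbon. C2 bears a chlorine atom and is double-bonded to C3, and C3 carries a trifluoroacetyl group. Which bonds must break? Two of them, N4-C9 and C9-C6, the two ring bonds at C9. Where does that leave C9? Bonded to O5 alone, in carbon monoxide, the other product: C9-O5 is drawn double in the reactant and triple in the product, with a formal negative charge on C9 and a formal positive charge on O5. What becomes of the remaining ring atoms? They form an open chain. N4-C3 rises to a double bond. C2-C3 drops to a single bond. C6-C2 rises to a double bond, and C6 ends up with two double bonds, one to C2 and one to its oxygen, the cumulated unit of the ketene. As its zero a barrier has the reactant at its lowest located minimum; every barrier here is an electronic energy at B3LYP-D3(BJ)/def2-SVP; every structure stays as optimised in the gas phase; a solvent model changes the energy alone. For this step a barrier of 51.7 kcal/mol in a conductor-like polarizable continuum model of acetonitrile stands beside one of 53.5 kcal/mol in the SMD (solvation model based on density) continuum model of acetonitrile; the shift with the change of model is +1.8 kcal/mol. Looking at all 245 counted steps of this class, the shift of the barrier has +1.6 kcal/mol as its median and +1.3 kcal/mol to +1.9 kcal/mol as the span of eight in ten; this step, itself counted, lies within that span. As for a further step of this class, to get the barrier in the SMD model of acetonitrile, add 1.6 kcal/mol to the one in the conductor-like model of acetonitrile, the margin being 0.3 kcal/mol (so far does the span reach from its median); such a margin leaves each model's own error aside. With this step's own numbers the rule reads 51.7 kcal/mol plus 1.6 kcal/mol, or 53.3 kcal/mol, beside 53.5 kcal/mol computed in the SMD model of acetonitrile, and that leaves 0.2 kcal/mol, inside the margin; with nothing added the gap would be 1.8 kcal/mol.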